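Given `C[N-:1][N+:7]#[C:6]C(F)(F)F` and `C[C:9]#[C:3]c1ccoc1`, which of the two possible five-membered rings has its transition state at the smaller barrier, and by how much?

Start with the drawn structures. The three-atom chain runs N1, N7, C6. N1 carries a methyl group and a formal negative charge, N7 carries a formal positive charge, and C6 carries the trifluoromethyl group. The alkyne has a triple bond between C9 and C3, with a methyl group on C9 and a furan ring on C3. Each end of the chain, N1 and C6, has to bond to one alkyne carbon, and a five-membered ring then closes. Two bonds form on either route, and the alkyne can be paired with the chain in two ways.

Path 2 is drawn as `C[N-:1][N+:7]#[C:6]C(F)(F)F.C[C:9]#[C:3]c1ccoc1>>C[n:1]1[n:7][c:6](C(F)(F)F)[c:3](-c2ccoc2)[c:9]1C`. Here C6-C3 and N1-C9 form. Its product is `C[c:9]1[c:3](-c2ccoc2)[c:6](C(F)(F)F)[n:7][n:1]1C`, with the furan ring on the carbon next to C6. Path 1 is drawn as `C[N-:1][N+:7]#[C:6]C(F)(F)F.C[C:9]#[C:3]c1ccoc1>>C[n:1]1[n:7][c:6](C(F)(F)F)[c:9](C)[c:3]1-c1ccoc1`. Here C6-C9 and N1-C3 form. Its product is `C[c:9]1[c:6](C(F)(F)F)[n:7][n:1](C)[c:3]1-c1ccoc1`, with the furan ring on the carbon next to N1. The new ring holds N1, N7, C6, C3 and C9 in both products, and the two differ in which alkyne carbon is bonded to C6.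

Three questions are open. What do the two transition states look like? What barrier does each path have? What sets the two transition states apart?

Take path 2. The optimised transition state has the reacting atoms in a ring of five atoms, with 2.35 Å for C6-C3 and 2.41 Å for N1-C9 at the transition state of path 2. To describe how far these bonds have come, note that the bond orders are of Wiberg's kind, in the IAO basis, at B3LYP-D3(BJ)/def2-SVP. On that measure, the two forming bonds have made 16% of their change in bond order on average at the transition state of path 2.

Now take path 1. Its reacting atoms also form a ring of five atoms, and the optimised structure has 2.32 Å for C6-C9 and 2.51 Å for N1-C3 at the transition state of path 1. On the same measure, the two forming bonds have made 15% of their change in bond order on average.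

Next come the barriers. Unless something else is named, an energy here is an electronic energy at ωB97M-V/def2-TZVP on geometries from B3LYP-D3(BJ)/def2-SVP in the gas phase and a barrier is counted from the separated molecules. Setting the two paths side by side, going from path 2 to path 1 lowers the barrier in electronic energy above the separated molecules at ωB97M-V/def2-TZVP//B3LYP-D3(BJ)/def2-SVP in the gas phase by 1.4 kcal/mol, from 10.5 kcal/mol to 9.1 kcal/mol. As the verdict on these two routes, path 1 is favoured over path 2, of the paths computed.

What separates the transition states? One question is their place along each path, and here the transition state is early in both paths. Another is the share of bond change reached by the saddle point: the mean share of their change in bond order that the two forming bonds have made at the transition state of path 2, 16%, and that at the transition state of path 1, 15%, are about the same. A third is how evenly the two new bonds share that change, and the calculation has the synchronicity at the transition state of path 2, 0.93, is larger than that at the transition state of path 1, 0.84. Within path 2, C6-C3 and N1-C9 are about equally far along at the transition state of path 2. Within path 1, C6-C9 and N1-C3 are about equally far along at the transition state of path 1.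

What of the two products? The reaction energy in electronic energy between the separate, relaxed molecules of the two sides at ωB97M-V/def2-TZVP//B3LYP-D3(BJ)/def2-SVP in the gas phase on path 2, -116.1 kcal/mol, and that on path 1, -115.5 kcal/mol, are about the same.

The barriers can also be read at the level of the geometries, where the barrier in electronic energy above the separated molecules at B3LYP-D3(BJ)/def2-SVP in the gas phase on path 2, 6.1 kcal/mol, is higher than that on path 1, 4.0 kcal/mol.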